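The groups on and next to the reacting atoms can be read from the drawing: `CO[B:5](OC)[CH2:6]/[CH:2]=[CH:7]/Cl.FC(F)[CH:9]=[O:8]>>CO[B:5](OC)[O:8][C@H:9](C(F)F)[C@@H:7](Cl)[CH:2]=[CH2:6]`. The step drawn here, read from left to right, is an allylboration of an aldehyde.

In the boron reactant, `CO[B:5]([CH2:6]/[CH:2]=[CH:7]/Cl)OC`, boron B5 carries two methoxy groups and the methylene carbon C6; C6 is bonded to C2, and C2 is double-bonded to C7, which bears a chlorine atom and a hydrogen. The other reactant, `[O:8]=[CH:9]C(F)F`, is difluoroacetaldehyde: its carbonyl carbon C9 is double-bonded to O8 and carries a hydrogen and the difluoromethyl group. The product, `[CH2:6]=[CH:2][C@H:7](Cl)[C@H:9]([O:8][B:5](OC)OC)C(F)F`, is a borate ester in which B5 is bonded to three oxygen atoms, O8 and those of the two methoxy groups. Two bonds are new on the product side: C7-C9, between the chlorine-bearing carbon and the former carbonyl carbon, and B5-O8. One bond is gone: C6-B5. O8-C9 drops to a single bond, as does C7-C2, and C2-C6 rises to a double bond. In the product C7 carries chlorine, hydrogen, C9 and the vinyl group made of C2 and C6; C9 carries O8, hydrogen, the difluoromethyl group and C7. Both are drawn as stereocentres with a defined configuration.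

Electronic energies in the gas phase are used throughout; each reaction energy is taken between the separate, relaxed molecules of the two sides; both levels are run on one set of geometries, from B3LYP-D3(BJ)/def2-SVP. For this step the calculation gives a reaction energy of -53.1 kcal/mol at M06-2X/def2-TZVP and of -50.6 kcal/mol at ωB97M-V/def2-TZVP; the shift is +2.5 kcal/mol. In this class, with 98 steps counted, the median shift is +2.6 kcal/mol, with eight of ten between +2.1 kcal/mol and +3.1 kcal/mol; this step, one of those counted, lies inside that span. On a further step of the class, its reaction energy at M06-2X/def2-TZVP plus 2.6 kcal/mol stands for the one at ωB97M-V/def2-TZVP, usually to within 0.5 kcal/mol (how far that span reaches from its median); what the margin covers is the shift's spread among the counted steps, not the error of either level. On this step: -53.1 kcal/mol plus 2.6 kcal/mol gives -50.5 kcal/mol; the calculation at ωB97M-V/def2-TZVP has -50.6 kcal/mol; the difference, 0.1 kcal/mol, is inside the margin.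

How often such an estimate holds was counted on some computed cases of the class; for further cases it may hold less often.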